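Groups at the reacting atoms, as drawn: `[BH3-:7][NH3+:4].N#CC/[N:8]=[CH:1]/c1ccccc1>>[BH2:7][NH2:4].N#CC[NH:8][CH2:1]c1ccccc1`. As drawn, from left to right, this step is a transfer of two hydrogens from an amine borane to an imine. On the imine `N#CC/[N:8]=[CH:1]/c1ccccc1`, C1 carries a phenyl ring and one hydrogen, and N8 carries a methylene that bears the cyano group. In the amine borane `[BH3-:7][NH3+:4]`, B7 and N4 are bonded to each other, each with three hydrogens, and the drawing puts a formal negative charge on boron and a formal positive charge on nitrogen. Note to self, track the two named hydrogens: H4 is on N4, H7 is on B7. H4-N4 breaks and H4-N8 forms, so H4 passes from N4 to N8. B7-H7 breaks and H7-C1 forms, so H7 passes from B7 to C1. C1-N8 drops to a single bond. In the amine `N#CC[NH:8][CH2:1]c1ccccc1`, C1 is a methylene between the phenyl ring and N8, and N8 has the former H4. The other product, `[BH2:7][NH2:4]`, is drawn with no formal charges and two hydrogens on each of B7 and N4. The geometries are those optimised in the gas phase, and a solvent model enters by single-point energies on them; one level serves throughout, B3LYP-D3(BJ)/def2-SVP, and the energies are electronic; as its zero a barrier has the separated molecules. In the gas phase this step's barrier is 4.4 kcal/mol; in a conductor-like polarizable continuum model of acetonitrile it is 16.1 kcal/mol: a change of +11.7 kcal/mol. Across the 117 steps counted in this class, the shift of the barrier has +9.4 kcal/mol as its median and +6.9 kcal/mol to +11.1 kcal/mol as the span of eight in ten; this step, itself counted, lies above that span. If a further step of this class is in question, the class's rule gives that step's barrier in the conductor-like model of acetonitrile as the one in the gas phase plus 9.4 kcal/mol, in most cases within 2.5 kcal/mol (so far does the span reach from its median); that margin is on the change of medium alone. Worked through for this step, 4.4 kcal/mol plus 9.4 kcal/mol equals 13.8 kcal/mol, while the conductor-like model of acetonitrile gives 16.1 kcal/mol, a distance of 2.3 kcal/mol, inside the margin; had nothing been added, 11.7 kcal/mol would lie between the two; the margin goes by the span's longer side, so a step past the end that lies nearer the median may still be inside it.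

How often such an estimate holds was counted on some computed cases of the class; for further cases it may hold less often.

B3LYP-D3(BJ)/def2-SVP puts this step's gas-phase barrier too low: on the same geometries ωB97M-V/def2-TZVP gives 11.4 kcal/mol.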